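`[CH:9]#[N+:7][S-:1].CC(C)N(C)[C:8]#[N:4]`

Which bonds have to be made and broken at C9, N7, S1, C8 and N4? Read them off the reaction as drawn: `[CH:9]#[N+:7][S-:1].CC(C)N(C)[C:8]#[N:4]>>CC(C)N(C)[c:8]1[s:1][n:7][cH:9][n:4]1`.

The step drawn here, read from left to right, is a 1,3-dipolar cycloaddition of a nitrile sulfide to a nitrile.

What is the molecule on the left? `[CH:9]#[N+:7][S-:1]` is a chain of three atoms: C9, which carries one hydrogen, is joined by a triple bond to N7, and N7 is joined by a single bond to S1. N7 bears the formal positive charge and S1 the formal negative one, and S1 carries nothing further. And its partner? In `CC(C)N(C)[C:8]#[N:4]`, C8 is joined by a triple bond to N4, and its other bond goes to an amino nitrogen that carries a methyl group and an isopropyl group. N4 is the end of that molecule and bears nothing beyond C8.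

What has to be made? Two bonds form: C9-N4, between the hydrogen-bearing carbon of the one molecule and the nitrile nitrogen of the other, and S1-C8, between the sulfur and the nitrile carbon. And what has to be broken? Nothing outright: no bond breaks in this step. C9-N7 and N4-C8 remain as bonds, and each is drawn as a triple bond on the left and as a ring bond on the right. What do you find in the product, `CC(C)N(C)[c:8]1[s:1][n:7][cH:9][n:4]1`? The new thing is a five-membered ring of S1, N7, C9, N4 and C8; C9 keeps its hydrogen, C8 keeps its amino nitrogen, and no formal charge remains.

Geometries from B3LYP-D3(BJ)/def2-SVP; on them electronic energies in the gas phase, barriers from the separated molecules.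

The barrier of this step: 7.3 kcal/mol at M06-2X/def2-TZVP; 6.5 kcal/mol at ωB97M-V/def2-TZVP; the move, -0.8 kcal/mol.

Over 32 steps of the class, computed alike, that change has a median of -1.7 kcal/mol; its middle eight tenths run from -1.9 kcal/mol to -1.0 kcal/mol: this step lies over the upper end of that span.

In eight of ten or more of these steps the class's median, added to the barrier at M06-2X/def2-TZVP, gave the barrier at ωB97M-V/def2-TZVP to within 0.7 kcal/mol: on a next step of the class computed alike allow for that much.

For this step the sum is 5.6 kcal/mol and the barrier at ωB97M-V/def2-TZVP 6.5 kcal/mol: 0.9 kcal/mol apart, outside the allowance; with nothing added the two barriers lie 0.8 kcal/mol apart; this step is one of the 32 steps counted.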